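`CC(=O)O[C:4]([CH:2]=[CH2:9])=[CH2:1].CN(C)C(=O)[C:6]#[CH:7]`

Two bonds have to be made here, C9-C7 and C1-C6, and you can find both in the reaction as drawn: `CC(=O)O[C:4]([CH:2]=[CH2:9])=[CH2:1].CN(C)C(=O)[C:6]#[CH:7]>>CC(=O)O[C:4]1=[CH:2][CH2:9][CH:7]=[C:6](C(=O)N(C)C)[CH2:1]1`. The step drawn here, read from left to right, is a Diels-Alder reaction with an alkyne as the dienophile. Turning an acyl group about its bond to the alkyne carbon can give more than one saddle point, and only one of them is given here, so its barrier is not shown to be the lowest; a check of eight reactions of amide, aldehyde, trifluoromethyl ketone and diester alkynes (b3lyp-d3bj with def2-svp, up to five starts each) found two to four, the two lowest about the same in height on six, close on two.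

What are the two molecules? The diene is `[CH2:9]=[CH:2][C:4](=[CH2:1])OC(C)=O`, a chain of four carbons, C9, C2, C4 and C1, with its double bonds at C9-C2 and C4-C1. C9 and C1 are its two methylene ends, C2 carries one hydrogen, and C4 carries the acetoxy group, bonded through an oxygen atom. And the dienophile? That is `[CH:7]#[C:6]C(=O)N(C)C`, a terminal alkyne: C7 carries the hydrogen, and C6 carries the carbonyl carbon of the dimethylamide group.

Which end of the diene meets which alkyne carbon? C9 bonds to C7, and C1 bonds to C6. What happens to the bonds already in place? C9-C2 and C4-C1 each drop to a single bond, C7-C6 drops to a double bond, and C2-C4 rises to a double bond. At the saddle point the reacting atoms form a ring of six atoms.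

What is new in the product, `CC(=O)O[C:4]1=[CH:2][CH2:9][CH:7]=[C:6](C(=O)N(C)C)[CH2:1]1`? It has a six-membered carbon ring with its double bonds at C2-C4 and C7-C6. C1 is now a ring methylene between C4, with its acetoxy group, and C6, with its dimethylamide group. C9 is a ring methylene between C2 and C7.

Counted from the separated molecules: electronic energies, gas phase, geometries from B3LYP-D3(BJ)/def2-SVP throughout. From B3LYP-D3(BJ)/def2-SVP to ωB97M-V/def2-TZVP this step's barrier goes from 11.0 kcal/mol to 16.3 kcal/mol: by +5.3 kcal/mol. In its class the 377 steps computed alike have a median move of +6.2 kcal/mol; the middle eight tenths reach from +4.8 kcal/mol to +8.3 kcal/mol: this step lies inside that span. Take the barrier at B3LYP-D3(BJ)/def2-SVP of a next step computed alike and add the median of its class; the barrier at ωB97M-V/def2-TZVP should lie within 2.1 kcal/mol of that: in eight of ten cases or more a counted step stayed within the allowance. If nothing is added, this step's barrier at B3LYP-D3(BJ)/def2-SVP is 5.3 kcal/mol off the one at ωB97M-V/def2-TZVP; the sum with the median is 17.2 kcal/mol, 0.9 kcal/mol the distance left: within the allowance. The 377 steps counted include this step.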